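The question is how high the barrier of the step `C=C/[CH:3]=[N+:4](/C)[O-:5].C[N:6]=[CH2:1]>>C=C[C@@H:3]1[N:4](C)[O:5][CH2:1][N:6]1C` stands, and what number it takes in each kind of energy.

In the nitrone, C3 carries a vinyl group and a hydrogen and is double-bonded to N4. N4 carries a methyl group and a positive formal charge, and O5, bonded to N4, has a negative formal charge. In the imine, N6 carries a methyl group and is double-bonded to C1, a methylene end. As drawn, from left to right, this step is a 1,3-dipolar cycloaddition of a nitrone to an imine. Two bonds form, C3-N6 and O5-C1, and C3-N4 and N6-C1 each drop to a single bond. At the transition state the reacting atoms form a ring of five atoms, and its shape is exo.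

How high does this saddle point stand, and what happens to that number from one kind of energy to the next? Barriers are counted from the separated molecules; unless something else is named they are given in electronic energy, in the gas phase, at ωB97M-V/def2-TZVP//B3LYP-D3(BJ)/def2-SVP. The calculation gives a barrier in electronic energy above the separated molecules at ωB97M-V/def2-TZVP//B3LYP-D3(BJ)/def2-SVP in the gas phase that comes to 17.1 kcal/mol.

The next kind of energy takes in the zero-point energy, and the step then has a barrier in electronic energy with zero-point energy above the separated molecules at ωB97M-V/def2-TZVP//B3LYP-D3(BJ)/def2-SVP in the gas phase that comes to 18.9 kcal/mol. For enthalpy, the figure is a barrier in enthalpy above the separated molecules at ωB97M-V/def2-TZVP//B3LYP-D3(BJ)/def2-SVP in the gas phase that comes to 17.9 kcal/mol. Going from electronic energy to enthalpy at B3LYP-D3(BJ)/def2-SVP in the gas phase moves the barrier, counted from the separated molecules, by 0.8 kcal/mol, which counts as about the same.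

Free energy comes next, with a barrier in free energy (harmonic, 1 atm) above the separated molecules at ωB97M-V/def2-TZVP//B3LYP-D3(BJ)/def2-SVP in the gas phase that comes to 31.6 kcal/mol. Going from electronic energy to free energy (harmonic, 1 atm) at B3LYP-D3(BJ)/def2-SVP in the gas phase raises the barrier, counted from the separated molecules, by 14.5 kcal/mol. With the low modes treated after Grimme, the step has a barrier in free energy (low modes after Grimme, 1 atm) above the separated molecules at ωB97M-V/def2-TZVP//B3LYP-D3(BJ)/def2-SVP in the gas phase that comes to 31.8 kcal/mol.

A standard state fixes the concentration at which each dissolved species is counted, and the free energy of a dissolved molecule refers to that concentration. On the molar standard state, the harmonic treatment yields a barrier in free energy (harmonic, 1 M) above the separated molecules at ωB97M-V/def2-TZVP//B3LYP-D3(BJ)/def2-SVP in the gas phase that comes to 29.7 kcal/mol. The treatment after Grimme on that same standard state yields a barrier in free energy (low modes after Grimme, 1 M) above the separated molecules at ωB97M-V/def2-TZVP//B3LYP-D3(BJ)/def2-SVP in the gas phase that comes to 29.9 kcal/mol.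

Where does the step lead? The path shows a -7.1 kcal/mol reaction energy in electronic energy between the minima at the two ends of the path at B3LYP-D3(BJ)/def2-SVP in the gas phase. The step ends with a -14.7 kcal/mol reaction energy in electronic energy between the minima at the two ends of the path at ωB97M-V/def2-TZVP//B3LYP-D3(BJ)/def2-SVP in the gas phase.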